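The forecaster could see the two drawn structures, the list of bonds that change, and the boat shape of the ring of six reacting atoms. It saw no energy, no length and no bond order from the calculation.

What do the structures show? Partner A is `CO[B:5]([CH2:4]/[CH:3]=[CH:2]/Cl)OC`, which bears C2, C3, C4 and B5, and partner B is `[CH2:8]=[O:9]`, which bears C8 and O9. C2 carries the chlorine, and B5 carries two methoxy groups besides C4. In the drawn reaction C2-C8 forms, B5-O9 forms and C4-B5 breaks. The atoms C2, C3, C4, B5, O9 and C8 make up the ring.

How high should the climb be? The forecaster reasoned that a boat ring would cost extra energy through eclipsing. It thought that the methoxy groups would feed lone-pair density into boron and should weaken its hold on the incoming oxygen. It reasoned that the chlorine would pull electrons from the attacking carbon, and that this should add to the barrier again.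

Where should the transition state lie? The forecaster judged the small aldehyde to be a reactive electrophile, and it expected an early transition state from that. The new carbon-carbon contact should then still be stretched. The forecaster expected the boron-carbon bond to be lengthened only somewhat, since it thought that its cleavage would trail the capture of oxygen by boron.

What geometry does the calculation give? The saddle point shows 2.24 Å for C2-C8 and 1.56 Å for B5-O9 and 1.77 Å for C4-B5 at the transition state, and it carries a single imaginary frequency of 314i cm-1. For reference, the path begins with C4-B5 measuring 1.60 Å at the reactant end of the path and ends with C2-C8 measuring 1.53 Å at the product end of the path.

How far have the bonds come? A word on definitions: the charges are IAO charges and the bond orders are of Wiberg's kind, in the IAO basis, at B3LYP-D3(BJ)/def2-SVP. By that count, B5-O9 has made 61% of its change in bond order at the transition state, while C2-C8 has made 32% of its change in bond order. The breaking bond has its own figure: C4-B5 has made 30% of its change in bond order. Over the whole set, on average the three forming and breaking bonds stand at 41% of their change in bond order.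

In what sequence do they move? The calculation finds that along the path the bonds change in one stage, and within it along the path B5-O9 changes before C4-B5.

How high is the barrier? On the convention: what follows is electronic energy at ωB97M-V/def2-TZVP on geometries from B3LYP-D3(BJ)/def2-SVP in the gas phase wherever nothing else is named, with each barrier counted from the complex of the two partners. The path computed for this step runs through the boat saddle point, though the chair is lower in energy. The calculation gives a barrier of 15.6 kcal/mol in electronic energy above the complex of the two partners at ωB97M-V/def2-TZVP//B3LYP-D3(BJ)/def2-SVP in the gas phase. Beyond the saddle point the calculation gives a reaction energy of -44.2 kcal/mol in electronic energy between the minima at the two ends of the path at ωB97M-V/def2-TZVP//B3LYP-D3(BJ)/def2-SVP in the gas phase.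

What became of the guesses? On the height: the blind forecast of 18.5 kcal/mol for the barrier in electronic energy above the complex of the two partners at ωB97M-V/def2-TZVP//B3LYP-D3(BJ)/def2-SVP in the gas phase came out 2.9 kcal/mol too high. On the forming carbon-carbon bond: the blind forecast of 2.25 Å for C2-C8 at the transition state came out 0.01 Å too long, which counts as a hit. On the breaking bond at boron: the forecast of 1.75 Å for C4-B5 came out 0.02 Å too short, which counts as a hit. On the place of the saddle point along the path: the blind forecast that the transition state would be early does not hold: the transition state is central.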